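`Brc1ccc([NH2+:7][BH3-:1])cc1.C1CC1[N:5]=[CH2:3]>>Brc1ccc([NH:7][BH2:1])cc1.C1CC1[NH:5][CH3:3]` and `COC[NH2+:7][BH3-:1].C1CC1[N:5]=[CH2:3]>>COC[NH:7][BH2:1].C1CC1[NH:5][CH3:3]`.

The two reactions shown share their class: either one, taken from left to right as drawn, is a transfer of two hydrogens from an amine borane to an imine.

What stays the same in both: the imine on the left-hand side, a cyclopropyl ring on N5 with C3 as its methylene end, and facing it on the right-hand side the amine with that ring on N5 and C3 as a methyl group. The other left-hand molecule is the amine borane, with a positive formal charge on N7, a negative one on B1, and two hydrogens to keep track of: H7 on N7 and H1 on B1. On the right-hand side both are gone from it; N7 carries one hydrogen, B1 carries two, and neither atom has a formal charge. New on the right-hand side are H7-N5 and H1-C3. Gone are H7-N7 and B1-H1, and C3-N5 drops to a single bond. The one group that changes is the group on N7, and on each side it sits directly on that atom, with N7 between it and B1. In the 4-bromophenyl member a ring carbon is bonded to N7, and the bromine stands on the ring carbon opposite it. In the methoxymethyl member a methylene carbon is bonded to N7, with the oxygen on that carbon and the methyl on the oxygen.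

Structures are not part of the comparison: reactants and products are the gas-phase ones in both media; two reaction energies within 1.0 kcal/mol of each other are too close to call; otherwise the more negative one is named as the lower; only the medium changes; the reaction energies stay electronic and at B3LYP-D3(BJ)/def2-SVP; for both members the reaction energy is taken between the separate, relaxed molecules of the two sides, right-hand side less left-hand side. Taken in the gas phase, the reaction energy is -34.8 kcal/mol in the 4-bromophenyl member's case and -30.0 kcal/mol in the methoxymethyl member's, so that the 4-bromophenyl member lies 4.8 kcal/mol lower. In a conductor-like polarizable continuum model of toluene, -29.4 kcal/mol is computed as the reaction energy of the 4-bromophenyl member, -25.2 kcal/mol as that of the methoxymethyl member; the 4-bromophenyl member's reaction energy is the lower of the two, by 4.2 kcal/mol. Run the methoxymethyl member's reaction forwards and the 4-bromophenyl member's backwards, on paper: the energy of that exchange is the methoxymethyl member's reaction energy less the 4-bromophenyl member's. Between the gas phase and the conductor-like model of toluene the shifts in reaction energy are +5.4 kcal/mol for the 4-bromophenyl member, +4.8 kcal/mol for the methoxymethyl member; that takes the difference from +4.8 kcal/mol to +4.2 kcal/mol: a change of 0.6 kcal/mol. From 126 reactions of this class 152 pairs were formed and counted: the median sizes are 6.0 kcal/mol for the shift of a reaction energy and 0.3 kcal/mol for the change of a difference; in eight pairs out of ten the change stays at 0.6 kcal/mol or less; 96 pairs can be ranked in the gas phase, and in the conductor-like model of toluene the ranking is unchanged in 94, reversed in none and lost, as too close, in 2; this pair was itself counted for the class. If a further pair from the class is to be judged, no correction is applied: the difference in the gas phase is taken over in the conductor-like model of toluene, and eight times out of ten that misses by 0.6 kcal/mol or less; the ranking is kept in 94 of 96 ranked pairs; one reaction energy alone shifts by 6.0 kcal/mol in the median, at least double the 0.3 kcal/mol of a difference; agreement between the two settings is counted; the accuracy of the continuum model is a separate matter. For this pair the rule is off by 0.6 kcal/mol, a miss within the 0.6 kcal/mol that covers eight pairs in ten; in the gas phase as in the conductor-like model of toluene, the lower reaction energy belongs to the 4-bromophenyl member.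

How often such an estimate holds was counted on some computed cases of the class; for further cases it may hold less often.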